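Question: in the reaction `CC(=O)[N-:4][N+:6](C)=[CH2:8].O=C[CH:1]=[CH2:5]>>CC(=O)[N:4]1[N:6](C)[CH2:8][C@H:1](C=O)[CH2:5]1`, which bonds change between which atoms, and what barrier does the calculation give for the step?

The step drawn here, read from left to right, is a 1,3-dipolar cycloaddition of an azomethine imine to an alkene.

The azomethine imine `[CH2:8]=[N+:6](C)[N-:4]C(C)=O` carries an acetyl group on N4, the nitrogen with the formal negative charge. N4 is joined to N6, which has the formal positive charge and bears a methyl group. N6 is doubly bonded to C8, a methylene end with two hydrogens. The reacting atoms of this partner are N4 and C8, the two ends of the chain of three atoms, and N6 stands between them. The alkene `[CH2:5]=[CH:1]C=O` has two reacting carbons. C1 bears one hydrogen and an aldehyde group, whose carbonyl carbon is attached directly to it. C5 is the terminal methylene end of the double bond and has no substituent. The acetyl and aldehyde groups take no part in the bond changes as drawn.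

Two bonds form: the new bond C8-C1 and the new bond N4-C5. C8-N6 drops to a single bond, and C1-C5 drops to a single bond. The product `CC(=O)[N:4]1[CH2:5][C@@H:1](C=O)[CH2:8][N:6]1C` is drawn with no formal charges. Its new ring has five atoms: N4, N6, C8, C1 and C5. In that ring N4 carries the acetyl group, N6 the methyl group, and C1, now a stereocentre drawn in one configuration, the aldehyde group and one hydrogen. In the calculation the transition state of this step is endo, with the aldehyde's carbonyl group s-cis to the reacting double bond C1-C5.

On geometries from B3LYP-D3(BJ)/def2-SVP throughout: electronic energies in the gas phase, with barriers from the complex of the two partners. From the separated molecules this step's barrier at B3LYP-D3(BJ)/def2-SVP reads -1.9 kcal/mol: the minus sign means that the saddle point lies below them; they first bind to a complex 4.0 kcal/mol below them, and from that complex the barriers here are counted. One caution: in a basis of this size each partner borrows the other's basis functions once the two are close, which lowers the complex and the transition state by a few kcal/mol against the separated molecules (basis-set superposition). This step's barrier reads 2.1 kcal/mol at B3LYP-D3(BJ)/def2-SVP and 4.0 kcal/mol at ωB97M-V/def2-TZVP, a move by +1.9 kcal/mol. Of its class 133 steps are computed alike: for them that move has a median of +3.7 kcal/mol, and eight of ten lie between +2.5 kcal/mol and +4.4 kcal/mol: this step lies under the lower end of that span. For a next step of this class computed alike: add the class's median to the barrier at B3LYP-D3(BJ)/def2-SVP and allow for 1.2 kcal/mol: in eight of ten or more of these steps the sum lay that near the barrier at ωB97M-V/def2-TZVP. This step's own sum, 5.8 kcal/mol, misses its barrier at ωB97M-V/def2-TZVP by 1.8 kcal/mol: more than the allowance; with nothing added the two barriers lie 1.9 kcal/mol apart; this step is itself among the 133 steps counted.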